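`C[NH:8][O:7][CH:4](O)[CH2:3]O`

Five atoms make up the ring in which the bonds change at the saddle point: H8, N8, O7, C4 and C3. In the reactant `C[NH:8][O:7][CH:4](O)[CH2:3]O` the chain runs from N8, which bears H8 and a methyl group, through O7 to C4, and from C4 on to the methylene carbon C3 with its hydroxyl group.

What has to happen inside this ring? The N8-H8 bond breaks and the C3-H8 bond forms, so the hydrogen crosses from nitrogen to carbon. The C4-C3 bond breaks in the same step. C3 then leaves with its hydroxyl group and the new hydrogen as `CO`, and what remains is `C/[N:8]=[O+:7]\[CH-:4]O`, drawn with a positive formal charge on O7 and a negative one on C4.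

On which footing are the energies of this step given? The saddle point and the minima on both sides were optimised at B3LYP-D3(BJ)/def2-SVP, and every other level named below is a single point on those geometries. As for the convention, barriers are counted from the minimum at the reactant end of the path; unless something else is named they are given in electronic energy, in the gas phase, at B3LYP-D3(BJ)/def2-SVP.

How high is the climb, and what does each level make of it? The calculation gives that, with the saddle point and the minima on both sides kept as optimised at B3LYP-D3(BJ)/def2-SVP, the barrier in electronic energy above the minimum at the reactant end of the path in the gas phase comes to 74.1 kcal/mol at B3LYP-D3(BJ)/def2-SVP, 74.8 kcal/mol at B3LYP/def2-SVP, 80.9 kcal/mol at M06-2X/def2-TZVP and 79.8 kcal/mol at ωB97M-V/def2-TZVP.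

What does the reaction itself cost at the geometry's own level? The calculation gives a reaction energy in electronic energy between the minima at the two ends of the path at B3LYP-D3(BJ)/def2-SVP in the gas phase that comes to 49.4 kcal/mol. Next in the order of levels stands a reaction energy in electronic energy between the minima at the two ends of the path at B3LYP/def2-SVP//B3LYP-D3(BJ)/def2-SVP in the gas phase that comes to 48.6 kcal/mol. Then comes a reaction energy in electronic energy between the minima at the two ends of the path at M06-2X/def2-TZVP//B3LYP-D3(BJ)/def2-SVP in the gas phase that comes to 56.1 kcal/mol. The remaining level yields a reaction energy in electronic energy between the minima at the two ends of the path at ωB97M-V/def2-TZVP//B3LYP-D3(BJ)/def2-SVP in the gas phase that comes to 55.6 kcal/mol.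

How does the barrier move against the geometry's own level? By the calculation, going from B3LYP-D3(BJ)/def2-SVP to B3LYP/def2-SVP//B3LYP-D3(BJ)/def2-SVP, in electronic energy in the gas phase, moves the barrier, counted from the minimum at the reactant end of the path, by 0.7 kcal/mol, which counts as about the same. For the next level, going from B3LYP-D3(BJ)/def2-SVP to M06-2X/def2-TZVP//B3LYP-D3(BJ)/def2-SVP, in electronic energy in the gas phase, raises the barrier, counted from the minimum at the reactant end of the path, by 6.8 kcal/mol. For the remaining one, going from B3LYP-D3(BJ)/def2-SVP to ωB97M-V/def2-TZVP//B3LYP-D3(BJ)/def2-SVP, in electronic energy in the gas phase, raises the barrier, counted from the minimum at the reactant end of the path, by 5.7 kcal/mol.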